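Which groups sit on the reacting atoms, as drawn? The reaction is `C[N-:1][N+:5]#[C:4]c1ccc(F)cc1.C[C:8]#[CH:2]>>C[n:1]1[n:5][c:4](-c2ccc(F)cc2)[cH:2][c:8]1C`.

The step drawn here, read from left to right, is a 1,3-dipolar cycloaddition of a nitrile imine to an alkyne.

What does the nitrile imine carry? In `C[N-:1][N+:5]#[C:4]c1ccc(F)cc1` the reacting atoms are a chain of three: N1, N5 and C4. N1 stands at one end of the chain and bears a methyl group and the formal negative charge. N5 is the middle atom; it has no substituent and bears the formal positive charge. C4 stands at the other end, joined to N5 by a triple bond. Its one substituent is a para-fluorophenyl group, attached directly through a ring carbon.

What does the alkyne carry? The partner `[CH:2]#[C:8]C` is propyne, and its reacting atoms are the two carbons of the triple bond, C8 and C2. C8 bears a methyl group and C2 bears a hydrogen atom. The two ends of the alkyne therefore differ, and the labels say which end meets which end of the chain.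

Which bonds form? Two do. C4-C2 is a new bond, and it joins the carbon with the fluorophenyl group to the carbon with the hydrogen. N1-C8 is the other new bond, and it joins the nitrogen with a methyl group to the carbon with a methyl group. In the product `C[c:8]1[cH:2][c:4](-c2ccc(F)cc2)[n:5][n:1]1C` the two methyl groups therefore stand on neighbouring ring atoms, N1 and C8, while C2 keeps its hydrogen and stands between C8 and C4, which keeps the fluorophenyl group.

Does any bond break? None does. C4-N5 and C2-C8, each drawn as a triple bond on the left, stand as bonds of the ring on the right. N5-N1 also stays, as a ring bond of the product, and the formal charges on N1 and N5 are gone from the drawing on the right.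

What do the reacting atoms make at the saddle point? There N1, N5, C4, C2 and C8 form a ring of five atoms, closed by the two forming bonds.

A bond's progress is the share made of its change in Wiberg bond order from end to end of the path; the energies, electronic, in the gas phase, at B3LYP-D3(BJ)/def2-SVP, count from the complex of the two partners. The barrier comes to 12.3 kcal/mol, the reaction energy to -104.8 kcal/mol. The saddle point has C4-C2 at 2.32 Å (bond order 0.22) and N1-C8 at 2.50 Å (bond order 0.16).

At the saddle point the two forming bonds have come 15% of their way on the mean; its class, 149 steps computed alike, has a median of 15%, with eight of ten from 13% to 17%: this step lies inside that span. Cut in two at their median reaction energy, -107.9 kcal/mol, these steps part so: the more downhill half has its saddle points at a median of 14%, the other half at 16%: in this class the two halves do not part clearly; this step is of the less downhill half. From class to class: of the 87 classes computed alike, the third whose median reaction energies are the most downhill (-107.9 kcal/mol to -31.5 kcal/mol) has its classes' saddle points at a median of 27%, the middle third 39%, the third at the uphill end (-9.5 kcal/mol to +39.7 kcal/mol) 51%; this step's class, at -107.9 kcal/mol, is of the first third; for related steps textbooks know this direction, the more downhill the earlier the saddle point, as the Hammond postulate.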